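`[CH:1]#[N+:9][CH2-:4].C1CC[C:3](C2CC2)=[CH:8]C1`

Look at what sits on the reacting atoms. One partner never changes from member to member: it is `[CH:1]#[N+:9][CH2-:4]`, a three-atom chain with C1 at the end that bears one hydrogen, N9 in the middle with a formal positive charge, and C4 at the methylene end with a formal negative charge. The other partner is always a six-membered ring with one double bond, and that double bond runs between C3 and C8. C8 carries one hydrogen in every member. C3 carries no hydrogen, and here is the one place where the members differ.

Take the cyclopropyl member as your drawn example: `[CH:1]#[N+:9][CH2-:4].C1CC[C:3](C2CC2)=[CH:8]C1>>C1CC[C@:3]2(C3CC3)[CH:1]=[N:9][CH2:4][C@@H:8]2C1`. What happens to the atoms? C1-C3 forms, C4-C8 forms, C1-N9 drops from a triple to a double bond, and C3-C8 drops to a single bond. The product, `[CH:1]1=[N:9][CH2:4][C@@H:8]2CCCC[C@:3]12C1CC1`, holds a five-membered ring fused to the six-membered one, and a carbon-nitrogen double bond stays in that new ring. C3 and C8 become the two shared ring atoms.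

Now the group on C3. In `[CH:8]1=[C:3](C2CC2)CCCC1` it is a cyclopropyl ring, joined through one of its three carbons. In `COC(=O)O[C:3]1=[CH:8]CCCC1` it is a methoxycarbonyloxy group, where an oxygen sits on C3 and that oxygen leads on to a carbonyl carbon with a methoxy group. In `CC[C:3]1=[CH:8]CCCC1` it is an ethyl group, and in `FC(F)(F)[C:3]1=[CH:8]CCCC1` a trifluoromethyl group, whose carbon carries three fluorines. You can sort them by the atom bonded to C3: three members put a carbon there, and the methoxycarbonyloxy member puts an oxygen there. Among the three carbon groups, the trifluoromethyl group stands apart with its fluorines, while the cyclopropyl and ethyl groups hold carbon and hydrogen alone.

What would you predict from these drawings, with no numbers in hand? A forecaster tried just that. The forecaster pictured the chain as a strongly nucleophilic dipole with its filled orbital concentrated on C4, but probably mistook the end, since the highest filled orbital of this dipole is usually taken to be largest on C1. It reasoned that the barrier should depend on how low the empty orbital of the alkene lies and on how well C3 tolerates partial positive character. The trifluoromethyl group was expected to pull electron density strongly from the double bond and so give the lowest barrier. The forecaster argued that the methoxycarbonyloxy group would withdraw through its oxygen and donate only weakly, and that this member would come second. The two remaining groups were expected to act as donors that would slow a nucleophilic dipole. The forecaster thought that cyclopropyl could delocalize the positive character at C3 through its bent bonds, and that ethyl would offer only weak donation and so end up highest.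

So how high are the barriers? Here the level is ωB97M-V/def2-TZVP//B3LYP-D3(BJ)/def2-SVP in the gas phase, energies are told in electronic energy and a barrier is measured from the separated molecules, save where something else is named. Here is the climb for all four: the blind forecast that the barriers would rise in the order the trifluoromethyl member, the methoxycarbonyloxy member, the cyclopropyl member and the ethyl member holds: in rising order of the barrier in electronic energy above the separated molecules at ωB97M-V/def2-TZVP//B3LYP-D3(BJ)/def2-SVP in the gas phase: the trifluoromethyl member, 8.6 kcal/mol; the methoxycarbonyloxy member, 10.7 kcal/mol; the cyclopropyl member, 12.1 kcal/mol; the ethyl member, 14.0 kcal/mol. The four members cover a range of 5.4 kcal/mol between the lowest and the highest value of the barrier in electronic energy above the separated molecules at ωB97M-V/def2-TZVP//B3LYP-D3(BJ)/def2-SVP in the gas phase in the series.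

What else changes from member to member? Take the energy of the whole reaction. The calculation gives a reaction energy for the cyclopropyl member of -72.8 kcal/mol in electronic energy between the separate, relaxed molecules of the two sides at ωB97M-V/def2-TZVP//B3LYP-D3(BJ)/def2-SVP in the gas phase. Next stands a reaction energy for the methoxycarbonyloxy member of -75.4 kcal/mol in electronic energy between the separate, relaxed molecules of the two sides at ωB97M-V/def2-TZVP//B3LYP-D3(BJ)/def2-SVP in the gas phase. The third partner comes with a reaction energy for the ethyl member of -72.2 kcal/mol in electronic energy between the separate, relaxed molecules of the two sides at ωB97M-V/def2-TZVP//B3LYP-D3(BJ)/def2-SVP in the gas phase. Then comes a reaction energy for the trifluoromethyl member of -73.8 kcal/mol in electronic energy between the separate, relaxed molecules of the two sides at ωB97M-V/def2-TZVP//B3LYP-D3(BJ)/def2-SVP in the gas phase. Does the reaction energy go along with the barrier here?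

Among the four members, in three of the four pairs that differ in both, the lower barrier in electronic energy above the separated molecules at ωB97M-V/def2-TZVP//B3LYP-D3(BJ)/def2-SVP in the gas phase goes with the lower reaction energy between the separate, relaxed molecules of the two sides, in the other one with the higher; in two further pairs the barrier differs though the reaction energy does not.

Turn now to the transition state itself. The charges are IAO charges and the bond orders are of Wiberg's kind, in the IAO basis, at B3LYP-D3(BJ)/def2-SVP. Where on the path does it stand? The transition state is early in all four members. How far have the new bonds come? The two forming bonds have made 27% of their change in bond order on average at the transition state of the cyclopropyl member, and the two forming bonds have made 26% of their change in bond order on average at the transition state of the methoxycarbonyloxy member. For the other two partners, the two forming bonds have made 25% of their change in bond order on average at the transition state of the ethyl member, and the two forming bonds have made 26% of their change in bond order on average at the transition state of the trifluoromethyl member.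

Do the two new bonds share the work evenly? Take the methoxycarbonyloxy partner as a case: at the transition state of the methoxycarbonyloxy member, C4-C8 and C1-C3 are about equally far along. The synchronicity puts a number on this for each partner, and you meet a synchronicity of 0.98 at the transition state of the cyclopropyl member and a synchronicity of 0.99 at the transition state of the methoxycarbonyloxy member. The remaining two partners have a synchronicity of 0.96 at the transition state of the ethyl member and a synchronicity of 0.97 at the transition state of the trifluoromethyl member.

What about the distance across the forming C1-C3 bond? In rising order of the length of C1-C3 at the transition state: the cyclopropyl member, 2.35 Å, and the trifluoromethyl member, 2.36 Å, and the methoxycarbonyloxy member, 2.37 Å, about the same; the ethyl member, 2.43 Å.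

Take the charge on C3 next. In rising order of the charge on C3 at the transition state: the trifluoromethyl member, -0.06 e; the cyclopropyl member, 0.01 e, and the ethyl member, 0.01 e, about the same; the methoxycarbonyloxy member, 0.17 e. Does the charge on C3 go along with the barrier?

Among the four members, in three of the five pairs that differ in both, the lower barrier in electronic energy above the separated molecules at ωB97M-V/def2-TZVP//B3LYP-D3(BJ)/def2-SVP in the gas phase goes with the more negative charge on C3 at the transition state, in the other two with the more positive: the two do not go one way together; in one further pair the barrier differs though that charge does not.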